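`C[C:3](c1ccc2[nH]c(-c3cccnc3)cc(=O)c2c1)=[O:4].[RuH:5]<-1<-2<-3<-4<-5<-6(<-[cH]7[cH]1[cH]2[cH]5[cH]3[cH]74)[O]CC[NH:1]6C`

We begin with what stays put on both sides of the step: the quinolone with its pyridine ring, the methyl group on C3, the methyl group on N1 and the chelate ring at Ru5. Here is the step on the board: `C[C:3](c1ccc2[nH]c(-c3cccnc3)cc(=O)c2c1)=[O:4].[RuH:5]<-1<-2<-3<-4<-5<-6(<-[cH]7[cH]1[cH]2[cH]5[cH]3[cH]74)[O]CC[NH:1]6C>>C[C@H:3](c1ccc2[nH]c(-c3cccnc3)cc(=O)c2c1)[OH:4].[Ru:5]<-1<-2<-3<-4<-56(<-[cH]7[cH]1[cH]2[cH]3[cH]5[cH]47)[O]CC[N:1]6C`. The change drawn is a transfer of two hydrogens, one from ruthenium and one from nitrogen, to a carbonyl group. The ligands on Ru5 at the start include benzene and an amino alkoxide, and Ru5 is bonded to N1. As drawn, C3-H5 and O4-H1 form, and Ru5-H5 and N1-H1 break. The source of the geometries and energies is OrbMol v2, which is a neural network potential. The two molecules lie together as one complex at the start and at the end. In the arrangement computed, the aromatic ring on C3 faces the ring ligand of Ru5.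

The forecaster had the drawing, the kind of step, the method and a note on the starting form, but no number. The forecaster reasoned that the benzene and the alkoxide oxygen pushed electron density onto Ru5, making H5 strongly donating, while coordination acidified H1. It expected C3 to take H5 as O4 picked up H1, with the hydride leading and the proton following closely, in one concerted but asynchronous step. It judged C3 more electrophilic than in a simple aryl methyl ketone on account of the electron-poor quinolone, and it allowed that ring a weak attractive contact with the benzene ligand. It reasoned that, from a hydrogen-bonded start, the cost was mainly distortion and partial loss of conjugation between carbonyl and ring, and it expected a low barrier. It judged that the strong new C3-H5 and O4-H1 bonds nearly offset the lost Ru5-H5 and N1-H1 bonds and the lost conjugation, with the alkoxide oxygen and the amido nitrogen donating to the unsaturated metal, and it expected a step slightly uphill. It expected C3-H5 to stay long at the transition state and Ru5-H5 to stretch only modestly, with the hydride still held substantially by the soft metal.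

We turn now to the energies. OrbMol v2 imitates ωB97M-V/def2-TZVPD, and a small network trained at this level on like steps corrected its electronic energies. Electronic energies include no zero-point energy, and a hydrogen moves in this step. Barriers are counted from the starting minimum, in gas-phase electronic energy. The step has to cross a 14.4 kcal/mol barrier. One arrangement and conformer of the partners was followed, and a lower one may exist. The forecast of 7.0 kcal/mol for the barrier proved 7.4 kcal/mol too low. Counted from the start, the final form is 1.6 kcal/mol higher. The guess for the end minus the start, 2.0 kcal/mol, came out 0.4 kcal/mol too high. The final form faces a barrier of 12.8 kcal/mol for the way back.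

Where do the moving hydrogens sit at the top? At the transition state the hydride lies nearer to carbon than to the metal but still bridges both, and the proton is on the move. At the top of the barrier C3-H5 is 1.21 Å. The guess for C3-H5 at the saddle point, 1.58 Å, turned out 0.37 Å too long. At the top of the barrier Ru5-H5 reads 2.01 Å. On Ru5-H5 at the saddle the forecaster offered 1.73 Å, which is 0.28 Å too short. O4-H1 is 1.39 Å at the top of the barrier, and N1-H1 is 1.13 Å at the top of the barrier. Next we mark the heavy atoms around them. At the top of the barrier O4-C3 stands at 1.33 Å, and Ru5-N1 measures 2.11 Å at the top of the barrier. We add the angles to the sketch. The angle Ru5-H5-C3 is 150° at the top of the barrier, and the angle N1-H1-O4 measures 171° at the top of the barrier. No bond lengths are given for the start and the end, as too few were checked. Finally, we look along the whole path on the board. The path runs through to the alcohol, and it is less sure that no ion pair, with the hydride alone moved, lies on the way behind a saddle point of its own.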